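`[BH3-:9][NH3+:5].C[C:7](c1cc(F)cc(F)c1)=[O:2]`

H5-O2 and H9-C7 have to be made, and H5-N5 and B9-H9 have to be broken, in the reaction drawn as `[BH3-:9][NH3+:5].C[C:7](c1cc(F)cc(F)c1)=[O:2]>>[BH2:9][NH2:5].C[C@@H:7](c1cc(F)cc(F)c1)[OH:2]`. As drawn, from left to right, this step is a transfer of two hydrogens from an amine borane to a carbonyl group.

The structures can be read at once. The amine borane `[BH3-:9][NH3+:5]` joins boron and nitrogen by a single bond, with three hydrogens on each of the two atoms, a formal negative charge on boron and a formal positive charge on nitrogen. Here, H9 is one of the hydrogens on B9, and H5 is one of the hydrogens on N5. The ketone `C[C:7](=[O:2])c1cc(F)cc(F)c1` carries at C7 a methyl group, a phenyl ring with two fluorine atoms, and the double bond to O2. The labels pair the four bonds in a plain way: H9 leaves boron for carbon, and H5 leaves nitrogen for oxygen. C7-O2 drops to a single bond. On the product side stand `[BH2:9][NH2:5]` and the alcohol `C[C@H:7]([OH:2])c1cc(F)cc(F)c1`, in which C7 bears the former H9 and O2 bears the former H5. Boron and nitrogen each give up one hydrogen, and the ketone takes up both.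

Three questions stay open. How high does the transition state lie above the complex of the two partners? Where on the path does it come? And do the bonds change together or one after the other?

Two conventions are needed to follow the path. Unless something else is named, an energy here is an electronic energy at B3LYP-D3(BJ)/def2-SVP in the gas phase, and a barrier is counted from the complex of the two partners. For the bonds, bond orders are Wiberg bond orders in the IAO basis.

Start near the reactant end of the stretch, and look at the distances between H5 and O2 and between H9 and C7, the two contacts that have to become bonds, beside the two bonds that have to go. At 1% of the stretch of the path in which the bonds change the electronic energy at B3LYP-D3(BJ)/def2-SVP in the gas phase is 5.8 kcal/mol above the complex of the two partners, with H5-O2 at 1.69 Å (bond order 0.10), H9-C7 at 2.09 Å (0.05), H5-N5 at 1.04 Å (0.80), B9-H9 at 1.22 Å (0.91).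

Now the top of the climb. Where does it lie? The transition state comes at 40% of the stretch of the path in which the bonds change, and judged by how far the bond changes have come, the transition state is early. What do the four bonds look like at that saddle point? At 40% of the stretch of the path in which the bonds change the electronic energy at B3LYP-D3(BJ)/def2-SVP in the gas phase is 13.8 kcal/mol above the complex of the two partners, with H5-O2 at 1.33 Å (bond order 0.32), H9-C7 at 1.40 Å (0.41), H5-N5 at 1.17 Å (0.57), B9-H9 at 1.36 Å (0.52). The calculation assigns this climb a barrier in electronic energy above the complex of the two partners at B3LYP-D3(BJ)/def2-SVP in the gas phase that comes to 13.8 kcal/mol. Beside it stands a barrier in electronic energy above the complex of the two partners at ωB97M-V/def2-TZVP//B3LYP-D3(BJ)/def2-SVP in the gas phase that comes to 17.0 kcal/mol.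

The question of timing is best taken one hydrogen at a time. Start with H5, which has to pass from N5 to O2. Do H5-N5 and H5-O2 change as a pair? Along the path H5-O2 and H5-N5 change together. H5-O2 and H5-N5 are about equally far along at the transition state. H5-O2 is half changed at 44% of the stretch of the path in which the bonds change, and H5-N5 is half changed at 44% of that stretch. On the side of H9, which has to pass from B9 to C7, H9-C7 is half changed at 42% of that stretch, and B9-H9 is half changed at 41% of that stretch. How many stages does the path have? The path has a single stage.

Then comes a point to read for H9 and H5, each between its old partner and its new one. At 50% of the stretch of the path in which the bonds change the electronic energy at B3LYP-D3(BJ)/def2-SVP in the gas phase is 7.3 kcal/mol above the complex of the two partners, with H5-O2 at 1.05 Å (bond order 0.62), H9-C7 at 1.21 Å (0.65), H5-N5 at 1.45 Å (0.27), B9-H9 at 1.51 Å (0.27). At 50% of that stretch the path is not yet at its end: the energy there lies 19.2 kcal/mol above the minimum at the product end of the path. For the whole step the calculation gives a -11.9 kcal/mol reaction energy in electronic energy between the minima at the two ends of the path at B3LYP-D3(BJ)/def2-SVP in the gas phase.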